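How far have the new bonds come at the saddle point of this step, and does the step go with the others of its class?

Good question, and we begin with the groups that sit on and next to the reacting atoms in the drawing: `Cl[C:7]([CH:3]=[C:4]=[O:6])=[O:1].Fc1ccc([C:8]#[CH:5])cc1>>Fc1ccc(-[c:8]2[c:4](=[O:6])[cH:3][c:7](Cl)[o:1][cH:5]2)cc1`.

The step drawn here, read from left to right, is a [4+2] cycloaddition of an alpha-oxoketene with an alkyne to a 4H-pyran-4-one.

Take the oxoketene `[O:6]=[C:4]=[CH:3][C:7](=[O:1])Cl` atom by atom. Its chain runs from C7 through C3 to C4. C7 bears the chlorine atom, carries O1 as its carbonyl oxygen, and is bonded to C3. C3 bears one hydrogen and stands between C7 and C4. C4 is the ketene carbon, doubly bonded to C3 and to O6, and it bears no other group. The reacting chain of this molecule therefore has O1 at one end and C4 at the other.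

The alkyne `[CH:5]#[C:8]c1ccc(F)cc1` has a terminal triple bond between C5 and C8. C5 bears one hydrogen. C8 bears the aryl group, a phenyl ring with a fluorine atom at the position opposite the alkyne.

Now the changes, bond by bond. The new bond O1-C5 joins the carbonyl oxygen on C7 to the hydrogen-bearing end of the alkyne. The new bond C4-C8 joins the ketene carbon to the aryl-bearing end of the alkyne. Those are the two bonds that form, and no bond breaks. C7-C3 rises to a double bond. O1-C7 drops to a single bond, and C3-C4 drops to a single bond. C5-C8, triple in the alkyne, is drawn as a double bond in the ring of the product `O=c1cc(Cl)occ1-c1ccc(F)cc1`.

Walk round that ring: O1, C5, C8, C4, C3, C7, and back to O1, six atoms, one of them oxygen. The chlorine atom is on C7, next to O1. The hydrogen on C5 is also next to O1. The aryl group is on C8, next to C4. O6 sits on C4 as a carbonyl oxygen, and C3 with its hydrogen stands between C4 and C7.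

At B3LYP-D3(BJ)/def2-SVP in the gas phase: electronic energies, counted from the complex of the two partners; a bond's progress is the share made of its change in Wiberg bond order between the path's two ends.

This step's barrier is 24.8 kcal/mol and its reaction energy -44.6 kcal/mol.

The saddle point has O1-C5 at 2.13 Å (bond order 0.22) and C4-C8 at 2.10 Å (bond order 0.33).

26%: so far, on the mean, the two forming bonds have come at the saddle point; over 102 steps of the class, computed alike, the median is 24%, and the middle eight tenths run from 15% to 27%: this step lies at the upper edge of that span, within a point of its end.

These steps split at their median reaction energy, -58.8 kcal/mol: the more downhill half has its saddle points at a median of 21%, the other half at 26%: in this class the bonds have come less far at the saddle points of the more downhill steps; this step is of the less downhill half.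

The 116 classes computed alike, cut in three by their median reaction energies: in the most downhill third (-107.7 kcal/mol to -31.9 kcal/mol) the classes' saddle points lie at a median of 27%, in the middle third at 40%, in the third at the uphill end (-6.0 kcal/mol to +37.8 kcal/mol) at 51%; this step's class, at -58.8 kcal/mol, is of the first third; for related steps textbooks know this direction, the more downhill the earlier the saddle point, as the Hammond postulate.

Over the steps of this step's class the bond in O1-C5's place is the further along at the saddle point in 0 of every 100, the one in C4-C8's place in 81; in 19 the two are level or no call can be made; for this step no call can be made.

A next step of this step's class has 9 points to allow for around the class's median: eight of ten or more of its steps keep within that; less far the more downhill that next step is.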